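Student: Given the step `[CH:8]#[N+:5][S-:2].CC(C)O[CH:7]=[C:1](C)C>>CC(C)O[C@H:7]1[S:2][N:5]=[CH:8][C:1]1(C)C`, what happens when the two molecules meet, how high is the barrier, and what does the transition state look like?

Tutor: The forecaster thought straight away of the alkoxy group on C7, which should push electron density onto C1. That push would make C1 the nucleophilic end of the double bond. Let us pause on that thought and fix what is drawn. The step drawn here, read from left to right, is a 1,3-dipolar cycloaddition of a nitrile sulfide to an alkene. Partner A is `[CH:8]#[N+:5][S-:2]`, which bears S2, N5 and C8, and partner B is `C[C:1](C)=[CH:7]OC(C)C`, which bears C1 and C7. In the drawing two bonds form, C8-C1 and S2-C7. C1-C7 drops to a single bond, and C8-N5 ends as a double bond. C1 carries two methyl groups, and C7 carries the oxygen. The product holds a five-membered ring with sulfur next to nitrogen.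

Now back to the forecaster's line of thought. The forecaster reasoned that C8 would be the electrophilic end of the dipole and that it would seek out C1. It thought that the two methyl groups on C1 would keep that bond from closing tightly. The forecaster argued that a large sulfur atom would form long bonds, and S2-C7 should stay beyond its final length at the transition state. The forecaster judged that the pairing of an oxygen-bearing alkene with a reactive dipole would lower the barrier. It reasoned that the two methyl groups and the lost conjugation with the oxygen would push the barrier back up, and it expected the two effects to offset each other in part. The forecaster concluded that the transition state would be early, since both bonds should still be long as the ring forms and the step should be strongly exothermic.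

Now let us see what the calculation makes of the same atoms. The path runs in one stage, and its saddle point carries a single imaginary frequency of 284i cm-1. Start with the contact at the carbon end of partner A. The optimised structure has C8-C1 measuring 2.15 Å at the transition state. The forecast of 2.20 Å for C8-C1 came out 0.05 Å too long, which counts as a hit. Next comes C8-C1 measuring 1.52 Å at the product end of the path. Turn now to the sulfur end of partner A, where the saddle point shows S2-C7 measuring 3.14 Å at the transition state. The forecast of 2.60 Å for S2-C7 came out 0.54 Å too short. Next along the path comes S2-C7 measuring 1.87 Å at the product end of the path.

So how high is the climb? Barriers are counted from the complex of the two partners; unless something else is named they are given in electronic energy, in the gas phase, at ωB97M-V/def2-TZVP//B3LYP-D3(BJ)/def2-SVP. The calculation gives a barrier in electronic energy above the complex of the two partners at ωB97M-V/def2-TZVP//B3LYP-D3(BJ)/def2-SVP in the gas phase that comes to 13.8 kcal/mol. The blind forecast of 14.0 kcal/mol for the barrier in electronic energy above the complex of the two partners at ωB97M-V/def2-TZVP//B3LYP-D3(BJ)/def2-SVP in the gas phase came out 0.2 kcal/mol too high, which counts as a hit. The step as a whole comes to a reaction energy of -45.5 kcal/mol in electronic energy between the minima at the two ends of the path at ωB97M-V/def2-TZVP//B3LYP-D3(BJ)/def2-SVP in the gas phase.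

That leaves the look of the transition state, and we need one convention for it. Bond orders are Wiberg bond orders in the IAO basis and charges are IAO charges, at B3LYP-D3(BJ)/def2-SVP. The two new bonds stand at a C8-C1 bond order of 0.31 at the transition state and an S2-C7 bond order of 0.16. Among the bonds already present, the calculation has a C8-N5 bond order of 2.24 and a C1-C7 bond order of 1.48. Charge has moved as well: partner A has taken up 0.18 e of charge at the transition state, and partner B has given up 0.18 e of charge at the transition state. Look next at the motion across the saddle point: of the stretching of the two forming bonds in the imaginary mode, C8-C1 makes up 89%. Along the path S2-C7 lags behind C8-C1. As for overall progress, the two forming bonds have made 25% of their change in bond order on average at the transition state. The blind forecast that the transition state would be early holds: the saddle point is early.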